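In `[CH2:2]=[CH:9][CH:5]=[CH2:7].O=C[CH:3]=[CH2:8]>>O=C[C@H:3]1[CH2:7][CH:5]=[CH:9][CH2:2][CH2:8]1`, a formyl group sits on C3, one of the two carbons of the double bond C8-C3; C8 is a methylene end with no substituent. C2 and C7 are the methylene ends of the four-carbon chain. As drawn, from left to right, this step is a Diels-Alder reaction. The left side holds two molecules. One is butadiene, `[CH2:2]=[CH:9][CH:5]=[CH2:7]`, a chain running C2, C9, C5, C7, with double bonds at C2-C9 and C5-C7. The other is acrolein, `[CH2:8]=[CH:3]C=O`, whose formyl group stands on C3. The right side holds one molecule, `O=C[C@H:3]1[CH2:7][CH:5]=[CH:9][CH2:2][CH2:8]1`: a ring of six carbons, running C3, C7, C5, C9, C2, C8, with the formyl group on C3, which is drawn as a stereocentre. Two bonds are new on the product side, C2-C8 and C7-C3, and each joins the two molecules. C2-C9 drops to a single bond. C5-C7 drops to a single bond. C8-C3 drops to a single bond. C9-C5, single on the left, rises to a double bond.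

Only the level of the energy changes: the geometries are those of B3LYP-D3(BJ)/def2-SVP; by reaction energy is meant the difference between the separate, relaxed molecules of the two sides; the energies are electronic, in the gas phase. This step's reaction energy is -44.7 kcal/mol at B3LYP-D3(BJ)/def2-SVP and -36.7 kcal/mol at B3LYP-D3(BJ)/def2-TZVP: the reaction energy shifts by +8.0 kcal/mol. For this class (4,069 counted steps), the median shift is +7.6 kcal/mol, with eight of ten between +5.0 kcal/mol and +8.9 kcal/mol; among those counted, this step lies inside that span. For a further step in this class, add 7.6 kcal/mol to the value at B3LYP-D3(BJ)/def2-SVP, and the result estimates its reaction energy at B3LYP-D3(BJ)/def2-TZVP, usually to within 2.6 kcal/mol, that span's farthest reach from its median; the margin is on the shift between the two levels alone, not on how accurate either level is. Worked on this step, -44.7 kcal/mol plus 7.6 kcal/mol makes -37.1 kcal/mol; the value computed at B3LYP-D3(BJ)/def2-TZVP is -36.7 kcal/mol, a gap of 0.4 kcal/mol, inside the margin.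

How often such an estimate holds was counted on some computed cases of the class; for further cases it may hold less often.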